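The forecaster pictured this six-membered lactone ring falling into two fragments, a diene and carbon dioxide. Let us put the labelled reaction on the board: `C[Si](C)(C)C[C@H:4]1[CH:9]=[CH:2][CH2:8][C:7](=O)[O:5]1>>C[Si](C)(C)C/[CH:4]=[CH:9]\[CH:2]=[CH2:8].O=[C:7]=[O:5]`. We walk round the ring. C4 carries the trimethylsilylmethyl group and is bonded to O5; O5 is bonded to the carbonyl carbon C7, C7 to the methylene C8, C8 to C2, C2 by a double bond to C9, and C9 to C4.

As drawn, from left to right, this step is a retro-hetero-Diels-Alder loss of carbon dioxide from a 3,6-dihydro-2-pyranone to a diene.

Two bonds must break, C4-O5 and C8-C7. C2-C9 drops to a single bond, C9-C4 rises to a double bond, C8-C2 rises to a double bond, and O5-C7 rises to a double bond in the carbon dioxide.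

Now the forecaster's reasoning on the two breaking bonds. The forecaster reasoned that they were unequal. It reasoned that breaking the allylic C4-O5 would place partial positive character on C4. The forecaster argued that the silicon-carbon bond beta to C4 could donate into the developing empty orbital. C4-O5 should therefore be the more stretched of the two at the saddle point. The forecaster thought that C8-C7 should gain less from this kind of help and should be stretched less.

The climb came next in its reasoning. The forecaster argued that loss of carbon dioxide should come far more easily than the splitting of an all-carbon ring. It reasoned that the departing cumulene would be exceptionally stable and that the carbonyl would offer a polarized, partly formed exit. The silyl group should ease the barrier a little further. The forecaster judged that both bonds would be well stretched and the diene only partly conjugated at the saddle point. It concluded that the transition state should be central.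

Let us go to the calculation and start at the saddle point. The optimised structure there has a single imaginary frequency of 442i cm-1. Of the stretching of the two breaking bonds in the imaginary mode, C8-C7 makes up 57%.

We follow the carbon-carbon bond along the path: we start from C8-C7 measuring 1.52 Å at the reactant end of the path and arrive at C8-C7 measuring 1.74 Å at the transition state. The forecast of 2.05 Å for C8-C7 came out 0.31 Å too long. The carbon-oxygen bond goes from C4-O5 measuring 1.44 Å at the reactant end of the path to C4-O5 measuring 2.33 Å at the transition state. On this distance, the forecast of 2.25 Å for C4-O5 came out 0.08 Å too short, which counts as a hit.

Lengths alone leave us short of a view of the electrons, so we turn to the bonding. Bond orders are Wiberg bond orders in the IAO basis and charges are IAO charges. The two breaking bonds stand at a bond order of 0.65 for C8-C7 at the transition state and a bond order of 0.19 for C4-O5. The three bonds headed for double-bond character show a bond order of 1.26 for C8-C2, a bond order of 1.40 for C9-C4 and a bond order of 1.51 for O5-C7. The old ring double bond stands at a bond order of 1.49 for C2-C9.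

How far has each breaking bond come? C8-C7 has covered 33% of the way to its product bond order, and C4-O5 has covered 78% of the way to its product bond order. The two breaking bonds have made 56% of their change in bond order on average. The step carries a synchronicity of 0.59 at the transition state. The blind forecast that the transition state would be central holds: the saddle point is central.

That leaves the energies, and we need a convention for them on the board. The level is B3LYP-D3(BJ)/def2-SVP in the gas phase and the energies are given in electronic energy, unless something else is named; a barrier is counted from the minimum at the reactant end of the path. For the whole step we have a reaction energy of 0.9 kcal/mol in electronic energy between the minima at the two ends of the path at B3LYP-D3(BJ)/def2-SVP in the gas phase.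

How high is the climb? We have a barrier of 46.2 kcal/mol in electronic energy above the minimum at the reactant end of the path at M06-2X/def2-TZVP//B3LYP-D3(BJ)/def2-SVP in the gas phase. Next to it stands a barrier of 43.3 kcal/mol in electronic energy above the minimum at the reactant end of the path at ωB97X-D/6-311+G(d,p)//B3LYP-D3(BJ)/def2-SVP in the gas phase. There is also a barrier of 47.2 kcal/mol in electronic energy above the minimum at the reactant end of the path at ωB97X-D/def2-SVP//B3LYP-D3(BJ)/def2-SVP in the gas phase. Last on the board comes a barrier of 39.3 kcal/mol in electronic energy above the minimum at the reactant end of the path at B3LYP-D3(BJ)/def2-SVP in the gas phase. The blind forecast of 39.0 kcal/mol for the barrier in electronic energy above the minimum at the reactant end of the path at B3LYP-D3(BJ)/def2-SVP in the gas phase came out 0.3 kcal/mol too low, which counts as a hit.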